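`C/[CH:7]=[CH:4]/[CH:2]=[CH2:8].COC(OC)[CH:1]=[O:9]`

A: When people quote "the barrier" of this step, which number do they mean?

B: Begin with the ring of six atoms in which the bonds change: C7, C4, C2, C8, O9 and C1. The reaction as drawn is `C/[CH:7]=[CH:4]/[CH:2]=[CH2:8].COC(OC)[CH:1]=[O:9]>>COC(OC)[C@H:1]1[C@H:7](C)[CH:4]=[CH:2][CH2:8][O:9]1`. The step drawn here, read from left to right, is a hetero-Diels-Alder reaction of a diene with a heterodienophile. C7, C4, C2 and C8 are the four-carbon chain of `[CH2:8]=[CH:2]/[CH:4]=[CH:7]/C`, and C7 carries the methyl group. C1 and O9 are the carbon and oxygen of the aldehyde group of `COC([CH:1]=[O:9])OC`, and C1 carries the dimethoxymethyl group. Two bonds form, C7-C1 and C8-O9. C1-O9 drops to a single bond, C7-C4 and C2-C8 drop to single bonds too, and C4-C2 rises to a double bond. The transition state of this path is exo, with the dimethoxymethyl group as the reference group.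

So one saddle point stands between the two ends. How high is it, from where is it counted, and what happens to the number at another level?

What follows is electronic energy at ωB97M-V/def2-TZVP on geometries from B3LYP-D3(BJ)/def2-SVP in the gas phase, with each barrier counted from the separated molecules, wherever nothing else is named. On that count the step has a 24.6 kcal/mol barrier in electronic energy above the separated molecules at ωB97M-V/def2-TZVP//B3LYP-D3(BJ)/def2-SVP in the gas phase.

The two partners also meet in a complex, the minimum at the reactant end of the path. From that minimum the step has a 25.6 kcal/mol barrier in electronic energy above the complex of the two partners at ωB97M-V/def2-TZVP//B3LYP-D3(BJ)/def2-SVP in the gas phase. How far apart do the two starting points lie at the level of the geometries? Counted from the complex of the two partners the barrier in electronic energy at B3LYP-D3(BJ)/def2-SVP in the gas phase is 3.9 kcal/mol higher than counted from the separated molecules. Keep basis-set superposition in mind: with a double-zeta basis, partners that sit close use each other's basis functions, so the complex and the saddle point both come out a few kcal/mol too low relative to the separated molecules.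

Now return to the separated molecules, leave the structures alone and change the level. With the saddle point and the minima on both sides kept as optimised at B3LYP-D3(BJ)/def2-SVP, the barrier in electronic energy above the separated molecules in the gas phase comes to 17.4 kcal/mol at B3LYP-D3(BJ)/def2-SVP, 27.4 kcal/mol at B3LYP/6-31G(d), 19.3 kcal/mol at M06-2X/6-31G(d) and 24.6 kcal/mol at ωB97M-V/def2-TZVP. Two of those levels also come with a shift of their own. With B3LYP-D3(BJ)/def2-SVP as the reference, B3LYP/6-31G(d)//B3LYP-D3(BJ)/def2-SVP gives a barrier, counted from the separated molecules, that is 10.0 kcal/mol higher, in electronic energy in the gas phase. In the same way, with B3LYP-D3(BJ)/def2-SVP as the reference, M06-2X/6-31G(d)//B3LYP-D3(BJ)/def2-SVP gives a barrier, counted from the separated molecules, that is 1.9 kcal/mol higher, in electronic energy in the gas phase.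

And where does the step lead? The step has a reaction energy that comes to -23.3 kcal/mol in electronic energy between the minima at the two ends of the path at ωB97M-V/def2-TZVP//B3LYP-D3(BJ)/def2-SVP in the gas phase. The path shows a reaction energy that comes to -20.1 kcal/mol in electronic energy between the minima at the two ends of the path at B3LYP-D3(BJ)/def2-SVP in the gas phase.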